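At the reactant end of the path every bond stands as drawn on the left of `COC(=O)[C:3]1=[CH:4][C@H:7]2C[C@@](C)(SC)[C@@H:5]1[O:9][C:2]2=O>>COC(=O)[C:3]1=[CH:5][C@](C)(SC)C[CH:7]=[CH:4]1.O=[C:2]=[O:9]`. The step drawn here, read from left to right, is a retro-Diels-Alder loss of carbon dioxide from the bicyclic adduct of a 2-pyrone and an alkene. In the reactant `COC(=O)[C:3]1=[CH:4][C@H:7]2C[C@@](C)(SC)[C@@H:5]1[O:9][C:2]2=O` a carbocycle of six members runs through C3, C4, C7, a methylene carbon, a quaternary carbon and C5. C3 and C4 are joined by the one carbon-carbon double bond of the reactant. C5 and C7 are the bridgeheads, and a bridge of two atoms spans them: C5 carries O9, O9 is bonded to the carbonyl carbon C2, and C2 is bonded to C7. This bridge is a cyclic ester. Three links of two atoms each therefore join C5 and C7: C3 with C4, the quaternary carbon with the methylene carbon, and O9 with C2.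

The groups stand as follows. C3 bears the methyl ester group and is bonded to C5. C4, C5 and C7 each carry one hydrogen. The quaternary carbon, bonded to C5, bears a methyl group and a methylthio group. The methylene carbon is bonded to C7. C2 bears its carbonyl oxygen and, apart from C7 and O9, nothing else.

Two bonds break in the step: the carbon-carbon bond C7-C2 and the carbon-oxygen bond C5-O9. These are the two bonds that tie the bridge to the bridgeheads. Once both are broken, O9 and C2 depart as carbon dioxide, `O=[C:2]=[O:9]`, and O9-C2 rises to a double bond. No new pair of atoms is joined anywhere in the step. The carbocycle stays closed and becomes the cyclohexadiene `COC(=O)[C:3]1=[CH:5][C@](C)(SC)C[CH:7]=[CH:4]1`. In this ring C3-C5 rises to a double bond, C7-C4 rises to a double bond, and C4-C3 drops to a single bond. The two double bonds of the product are thus linked through C3 and C4. C3 keeps the methyl ester group, and the quaternary carbon keeps its methyl and methylthio groups, now next to the alkene carbon C5. C5 and C7 are stereocentres in the reactant and cease to be stereocentres in the product; the quaternary carbon remains one.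

At B3LYP-D3(BJ)/def2-SVP in the gas phase: electronic energies, counted from the minimum at the reactant end of the path; a bond's progress is the share made of its change in Wiberg bond order between the path's two ends. 27.9 kcal/mol up to the saddle point, -12.7 kcal/mol from end to end of the path. At the saddle point C7-C2 measures 1.77 Å (bond order 0.61) and C5-O9 measures 2.19 Å (bond order 0.26). There the two breaking bonds have come 53% of their way on the mean; in its class, 246 steps computed alike, the median is 54% and eight of ten lie between 53% and 55%: this step lies at the lower edge of that span, within a point of its end. Of these steps the half with a reaction energy of -9.5 kcal/mol or under has its saddle points at a median of 54%, the other half at 54%: within a point of each other: in this class the two halves do not part; this step is of the more downhill half. Taken class by class, 167 classes computed alike: the classes' saddle points lie at a median of 26% in the third with the most downhill median reaction energies (-107.9 kcal/mol to -35.0 kcal/mol), 39% in the middle third, 51% in the third at the uphill end (-7.8 kcal/mol to +38.4 kcal/mol); this step's class, at -9.5 kcal/mol, belongs to the middle third; for related steps textbooks know this direction, the more downhill the earlier the saddle point, as the Hammond postulate. In 0 of every 100 steps of this step's class the bond that stands in C7-C2's place is further along at the saddle point than the one in C5-O9's, in 100 the other way round; in 0 the two are level or no call can be made; in this step C5-O9 is the further along. Within one point of the median of this step's class: there lie eight of ten or more of its steps, and so much a next step of the class has to allow for.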